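Look at the reactant `CC[C:2](=O)[O:8]/[CH:4]=[N:7]/C(F)F`: C2 carries an ethyl group and a carbonyl oxygen, O8 links C2 to C4, C4 carries one hydrogen and a double bond to N7, and N7 carries the difluoromethyl group. The whole step is drawn as `CC[C:2](=O)[O:8]/[CH:4]=[N:7]/C(F)F>>CC[C:2](=O)[N:7](C(F)F)[CH:4]=[O:8]`. N7-C2 forms and O8-C2 breaks. C4-O8 rises to a double bond and C4-N7 drops to a single bond. The step drawn here, read from left to right, is a Mumm rearrangement.

The forecaster reasoned that the difluoromethyl group would make N7 a weak nucleophile toward C2. The ethyl group was thought to give the carbonyl no electronic help. The forecaster pictured N7 bending far out of its plane to reach C2. The forecaster expected a high barrier from all this. For the overall change, the forecaster reasoned that the new amide-type bonds should be more stabilizing than the starting linkage. It reasoned that a formyl carbonyl should be stronger than the carbon-nitrogen double bond it replaces. The two carbonyls were thought to compete for one nitrogen lone pair, and the difluoromethyl group should dampen the gain as well. The forecaster expected a clearly downhill step.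

Unless something else is named, an energy here is an electronic energy at ωB97M-V/def2-TZVP on geometries from B3LYP-D3(BJ)/def2-SVP in the gas phase and a barrier is counted from the reactant at its lowest located minimum. The calculation finds a 25.3 kcal/mol barrier in electronic energy above the reactant at its lowest located minimum at ωB97M-V/def2-TZVP//B3LYP-D3(BJ)/def2-SVP in the gas phase. On the height of the climb, the blind forecast of 34.0 kcal/mol for the barrier in electronic energy above the reactant at its lowest located minimum at ωB97M-V/def2-TZVP//B3LYP-D3(BJ)/def2-SVP in the gas phase lies 8.7 kcal/mol over the calculated value.

Other kinds of energy describe the same saddle point. The first correction brings a 24.5 kcal/mol barrier in electronic energy with zero-point energy above the reactant at its lowest located minimum at ωB97M-V/def2-TZVP//B3LYP-D3(BJ)/def2-SVP in the gas phase. The enthalpy of activation is the heat that a mole of molecules must take up at constant pressure to go from the reactant to the saddle point. For this step the computed value is a 24.2 kcal/mol barrier in enthalpy above the reactant at its lowest located minimum at ωB97M-V/def2-TZVP//B3LYP-D3(BJ)/def2-SVP in the gas phase. Next comes a 25.5 kcal/mol barrier in free energy (harmonic, 1 atm) above the reactant at its lowest located minimum at ωB97M-V/def2-TZVP//B3LYP-D3(BJ)/def2-SVP in the gas phase. A change of standard state leaves a 25.5 kcal/mol barrier in free energy (harmonic, 1 M) above the reactant at its lowest located minimum at ωB97M-V/def2-TZVP//B3LYP-D3(BJ)/def2-SVP in the gas phase. A separate treatment of the soft vibrations gives a 25.1 kcal/mol barrier in free energy (low modes after Grimme, 1 atm) above the reactant at its lowest located minimum at ωB97M-V/def2-TZVP//B3LYP-D3(BJ)/def2-SVP in the gas phase. With the standard state changed once again, the count arrives at a 25.1 kcal/mol barrier in free energy (low modes after Grimme, 1 M) above the reactant at its lowest located minimum at ωB97M-V/def2-TZVP//B3LYP-D3(BJ)/def2-SVP in the gas phase.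

Where does the count begin? So far every barrier has started from the zero named above. The path has a starting point of its own, and from that minimum the calculation has a 21.1 kcal/mol barrier in electronic energy above the minimum at the reactant end of the path at ωB97M-V/def2-TZVP//B3LYP-D3(BJ)/def2-SVP in the gas phase.

Where does the step lead? The path closes with a reaction energy that comes to -13.3 kcal/mol in electronic energy between the minima at the two ends of the path at ωB97M-V/def2-TZVP//B3LYP-D3(BJ)/def2-SVP in the gas phase. Another level reports a reaction energy that comes to -16.6 kcal/mol in electronic energy between the minima at the two ends of the path at B3LYP-D3(BJ)/def2-SVP in the gas phase. A third count gives a reaction energy that comes to -10.9 kcal/mol in electronic energy between the reactant and the product, each at its lowest located minimum at ωB97M-V/def2-TZVP//B3LYP-D3(BJ)/def2-SVP in the gas phase. The blind forecast of -14.0 kcal/mol for the reaction energy in electronic energy between the reactant and the product, each at its lowest located minimum at ωB97M-V/def2-TZVP//B3LYP-D3(BJ)/def2-SVP in the gas phase lies 3.1 kcal/mol under the calculated value.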